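The propyl member is drawn as `CCC[CH2:7][OH:8].COC[CH:2]=[O:1]>>CCC[CH:7]=[O:8].COC[CH2:2][OH:1]`, and the oxazol-2-yl member as `c1coc([CH2:7][OH:8])n1.COC[CH:2]=[O:1]>>c1coc([CH:7]=[O:8])n1.COC[CH2:2][OH:1]`. Each of the two reactions drawn here, read from left to right, is an uncatalysed transfer of two hydrogens from an alcohol to a carbonyl group.

Common to both reactions is the carbonyl partner, methoxyacetaldehyde, `COC[CH:2]=[O:1]`, in which C2 carries the double bond to O1 and is joined to a methylene group bearing a methoxy group. Common too are the bond changes. H7 passes from C7 to C2, and H8 passes from O8 to O1: H7-C2 and H8-O1 form, while H7-C7 and O8-H8 break. C7-O8 rises to a double bond, and C2-O1 drops to a single bond.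

The two reactions differ in the alcohol, and the one changed group sits directly on C7, an atom that itself gives up a bond. In the propyl member the alcohol is butanol, `CCC[CH2:7][OH:8]`, and C7 bears an open chain of three carbons. In the oxazol-2-yl member the alcohol is `[OH:8][CH2:7]c1ncco1`, and C7 bears a five-membered ring of one oxygen, one nitrogen and three carbons, joined through the ring carbon that stands between the oxygen and the nitrogen. Each reaction gives methoxyethanol, `COCCO`, from the partner. The second product of the propyl member is butanal, `CCC[CH:7]=[O:8]`; that of the oxazol-2-yl member is the aldehyde `[O:8]=[CH:7]c1ncco1`, with C7 still on the same ring carbon.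

Two barriers that lie 1.0 kcal/mol or less apart count as too close to call; the energies at both levels rest on the geometries optimised at B3LYP-D3(BJ)/def2-SVP; all barriers here are electronic energies in the gas phase; a barrier means, for both members, the height above the separated molecules. For the propyl member the barrier at B3LYP-D3(BJ)/def2-SVP is 16.8 kcal/mol, for the oxazol-2-yl member it is 17.6 kcal/mol; the gap, 0.8 kcal/mol, is too close to call. At ωB97M-V/def2-TZVP, the propyl member has a barrier of 25.0 kcal/mol and the oxazol-2-yl member one of 28.2 kcal/mol; between the two lies a gap of 3.2 kcal/mol, the propyl member being the lower. Going from B3LYP-D3(BJ)/def2-SVP to ωB97M-V/def2-TZVP, the barrier of the propyl member moves by +8.2 kcal/mol, that of the oxazol-2-yl member by +10.6 kcal/mol; taken as the oxazol-2-yl member's barrier less the propyl member's, the gap is +0.8 kcal/mol at B3LYP-D3(BJ)/def2-SVP and +3.2 kcal/mol at ωB97M-V/def2-TZVP, a move of 2.4 kcal/mol. For the 250 pairs counted in this class, which 226 reactions make up, a gap moves by 0.4 kcal/mol in the median where a barrier moves by 9.1 kcal/mol (sizes alone), and by 0.8 kcal/mol or less in eight pairs of ten; 136 of the pairs have a gap that is called at B3LYP-D3(BJ)/def2-SVP: at ωB97M-V/def2-TZVP the order is kept in 101 of these, turned round in none and too close to call in 35; the count takes in this pair too. When a further pair of the class is taken up, carry the gap over from B3LYP-D3(BJ)/def2-SVP to ωB97M-V/def2-TZVP unchanged and allow 0.8 kcal/mol, which covers eight cases of ten; against a gap's 0.4 kcal/mol, a barrier's own median move is 9.1 kcal/mol: twice as much or more; the 0.8 kcal/mol comes from the spread of the gaps' moves and says nothing of the error of either level. The gap of this pair moves by 2.4 kcal/mol, which lies beyond the 0.8 kcal/mol that covers eight cases of ten; too close to call at B3LYP-D3(BJ)/def2-SVP, the pair's order is called at ωB97M-V/def2-TZVP: the propyl member has the lower barrier.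

How often such an estimate holds was counted on some computed cases of the class; for further cases it may hold less often.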